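`[CH:5]#[N+:7][NH-:4].C[C:9]#[C:8]c1ccc(Br)cc1`

Notes to self on what the barrier of this step means. C5 carries one hydrogen and sits next to N7, which bears the formal positive charge. N4, on the other side of N7, carries one hydrogen and the formal negative charge. In the other partner C9 carries a methyl group, C8 carries a para-bromophenyl ring, and C8 and C9 share a triple bond. Drawn out: `[CH:5]#[N+:7][NH-:4].C[C:9]#[C:8]c1ccc(Br)cc1>>C[c:9]1[nH:4][n:7][cH:5][c:8]1-c1ccc(Br)cc1`. The step drawn here, read from left to right, is a 1,3-dipolar cycloaddition of a nitrile imine to an alkyne.

C5-C8 forms and N4-C9 forms. The product is a five-membered ring with two adjacent nitrogens, and it keeps the methyl group, the aryl ring and the hydrogen on nitrogen.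

The forecaster reasoned that the highest occupied orbital of the dipole would govern the interaction with the alkyne. It reasoned that the larger coefficients would sit on C5 and C9, so C5 bonding to C8 should be the less favourable orientation. The forecaster expected the aryl ring beside the forming C5-C8 bond to add some cost. It assumed that the unsubstituted dipole would bend easily and that the linear alkyne would be easy to approach. The forecaster inferred a barrier above the complex from that balance. For the reaction energy, the forecaster reasoned that turning a triple bond and a reactive dipole into an aromatic ring with two new bonds should release a great deal of energy. It expected conjugation of the aryl ring with the new ring to preserve stabilization.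

Now the calculation. What follows is electronic energy at ωB97M-V/def2-TZVP on geometries from B3LYP-D3(BJ)/def2-SVP in the gas phase, with each barrier counted from the complex of the two partners, wherever nothing else is named. For the saddle point of this step the calculation finds a barrier of 15.3 kcal/mol at ωB97M-V/def2-TZVP//B3LYP-D3(BJ)/def2-SVP in the gas phase, in electronic energy, above the complex of the two partners. On the height of that climb: the blind forecast of 13.5 kcal/mol for the barrier in electronic energy above the complex of the two partners at ωB97M-V/def2-TZVP//B3LYP-D3(BJ)/def2-SVP in the gas phase lies 1.8 kcal/mol under the calculated value and counts as a hit.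

Next, the kinds of energy, one at a time. The first stop is a barrier of 15.6 kcal/mol at ωB97M-V/def2-TZVP//B3LYP-D3(BJ)/def2-SVP in the gas phase, in electronic energy with zero-point energy, above the complex of the two partners. The enthalpy of activation is the enthalpy of the saddle point minus that of the complex, so it holds the zero-point energy and thermal terms beside the electronic energy. This kind of energy comes to a barrier of 14.5 kcal/mol at ωB97M-V/def2-TZVP//B3LYP-D3(BJ)/def2-SVP in the gas phase, in enthalpy, above the complex of the two partners. The free-energy stage brings a barrier of 18.7 kcal/mol at ωB97M-V/def2-TZVP//B3LYP-D3(BJ)/def2-SVP in the gas phase, in free energy (harmonic, 1 atm), above the complex of the two partners. Changing the standard state brings a barrier of 18.7 kcal/mol at ωB97M-V/def2-TZVP//B3LYP-D3(BJ)/def2-SVP in the gas phase, in free energy (harmonic, 1 M), above the complex of the two partners. Then the low modes get their own treatment, which yields a barrier of 17.3 kcal/mol at ωB97M-V/def2-TZVP//B3LYP-D3(BJ)/def2-SVP in the gas phase, in free energy (low modes after Grimme, 1 atm), above the complex of the two partners. Its standard-state partner is a barrier of 17.3 kcal/mol at ωB97M-V/def2-TZVP//B3LYP-D3(BJ)/def2-SVP in the gas phase, in free energy (low modes after Grimme, 1 M), above the complex of the two partners.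

Now the level of theory, with the structures kept as they are. On the geometries optimised at B3LYP-D3(BJ)/def2-SVP, the saddle point's and those of the minima on both sides, the barrier in electronic energy above the complex of the two partners in the gas phase comes to 14.6 kcal/mol at B3LYP-D3(BJ)/def2-SVP, 14.5 kcal/mol at M06-2X/6-31G(d), 16.7 kcal/mol at M06-2X/def2-TZVP, 17.5 kcal/mol at ωB97X-D/def2-TZVP and 15.3 kcal/mol at ωB97M-V/def2-TZVP. Taking these pair by pair, set against B3LYP-D3(BJ)/def2-SVP, M06-2X/6-31G(d)//B3LYP-D3(BJ)/def2-SVP moves the barrier, counted from the complex of the two partners, by 0.1 kcal/mol: the two values count as about the same; both barriers are in electronic energy in the gas phase. In the second pair, set against B3LYP-D3(BJ)/def2-SVP, M06-2X/def2-TZVP//B3LYP-D3(BJ)/def2-SVP raises the barrier, counted from the complex of the two partners, by 2.1 kcal/mol; both barriers are in electronic energy in the gas phase. In the third pair, set against B3LYP-D3(BJ)/def2-SVP, ωB97X-D/def2-TZVP//B3LYP-D3(BJ)/def2-SVP raises the barrier, counted from the complex of the two partners, by 2.9 kcal/mol; both barriers are in electronic energy in the gas phase.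

Last, where the step leads. The path shows a reaction energy of -100.5 kcal/mol at B3LYP-D3(BJ)/def2-SVP in the gas phase, in electronic energy, between the minima at the two ends of the path. It also shows a reaction energy of -104.6 kcal/mol at ωB97M-V/def2-TZVP//B3LYP-D3(BJ)/def2-SVP in the gas phase, in electronic energy, between the minima at the two ends of the path. The blind forecast of -86.0 kcal/mol for the reaction energy in electronic energy between the minima at the two ends of the path at ωB97M-V/def2-TZVP//B3LYP-D3(BJ)/def2-SVP in the gas phase lies 18.6 kcal/mol over the calculated value.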